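Take the drawing as it stands, and look at what sits on the reacting atoms: `[CH2:2]=[S+:1][O-:9].CO[CH:6]=[CH2:3]>>CO[C@H:6]1[CH2:2][S:1][O:9][CH2:3]1`. The step drawn here, read from left to right, is a 1,3-dipolar cycloaddition of a sulfine (a thiocarbonyl oxide) to an alkene. What do you see on the left? The sulfine has a methylene end, C2, double-bonded to S1; S1 carries the positive formal charge, and O9, bonded to S1, carries the negative one. Its partner is methyl vinyl ether: C6 bears the methoxy group, and C3, at the other end of the double bond, is a methylene end. Which bonds are new on the right? You find two, C2-C6 and O9-C3. And what is gone? The C2-S1 double bond drops to a single bond, and the C6-C3 double bond drops to a single bond. The product is one neutral molecule, a five-membered ring of C6, C2, S1, O9 and C3, and the formal charges of the sulfine are gone. In that ring, C6 is a stereocentre. In this class two molecules become one; each reaction energy is the difference between the separate, relaxed molecules of the two sides: what the product side has, less what the reactant side has; the geometries, the harmonic frequencies and the energies all come from one level, B3LYP-D3(BJ)/def2-SVP in the gas phase. For this step the calculation gives a reaction energy of -39.9 kcal/mol in electronic energy and of -34.9 kcal/mol with zero-point energy: its correction is +5.0 kcal/mol. Zero-point energy is what vibrations hold even at absolute zero; one molecule made from two has more vibrations than the two had together. Whatever the class, over 22,029 computed steps in which two molecules become one, the largest with 28 non-hydrogen atoms, +4.5 kcal/mol is the median correction, and from +3.4 kcal/mol to +5.6 kcal/mol lie four in five; where no class is known, add 4.5 kcal/mol to the electronic reaction energy and keep a margin of 1.1 kcal/mol. That count is mostly of cycloadditions, though, and a whole class of any kind can lie outside its margin. Among 512 counted steps of this class the median correction is +4.7 kcal/mol; +4.3 kcal/mol to +5.1 kcal/mol holds four in five; this step lies inside that range. With the class known, add 4.7 kcal/mol to a further step's electronic reaction energy to get the one with zero-point energy, with a margin of 0.4 kcal/mol (how far that range reaches from its median); such a margin covers the correction alone and says nothing of how accurate either reaction energy is. This step by the coarser rule: -35.4 kcal/mol, against -34.9 kcal/mol from the calculation, a gap of 0.5 kcal/mol, inside that rule's margin of 1.1 kcal/mol. Worked with the class's median, -39.9 kcal/mol plus 4.7 kcal/mol comes to -35.2 kcal/mol, 0.3 kcal/mol from the computed -34.9 kcal/mol, inside the class's margin of 0.4 kcal/mol; on this step the class's rule is the closer of the two. Oxidised sulfur needs a larger basis than def2-SVP. This step's electronic reaction energy is better taken from ωB97M-V/def2-TZVP, which on the same geometries gives -30.6 kcal/mol.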